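Groups first, as drawn in `Clc1cccc([C@@H:1]2[CH:6]=[CH:7][CH2:9][N:5]=[N:4]2)c1>>Clc1cccc(/[CH:1]=[CH:6]\[CH:7]=[CH2:9])c1.[N:5]#[N:4]`: C1 carries one hydrogen and a chlorophenyl ring with its chlorine meta to the point of attachment, and C9 is a methylene with two hydrogens and no other substituent. As drawn, from left to right, this step is a retro-Diels-Alder loss of dinitrogen from a 3,6-dihydropyridazine to a diene. The reactant is a six-membered ring running C1, C6, C7, C9, N5, N4, with double bonds between C6 and C7 and between N4 and N5. C1 is a stereocentre as drawn, bonded to N4, C6, the aryl carbon and its hydrogen. Two bonds break: C1-N4 breaks and C9-N5 breaks. N5-N4 rises to a triple bond, and those two nitrogens leave as the second product. In the carbon chain that remains, C1-C6 rises to a double bond, C7-C9 rises to a double bond, and C6-C7 drops to a single bond. C1 is no stereocentre in the diene. Its C1-C6 double bond is drawn cis, with the aryl ring and C7 on the same side.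

The geometries are those optimised in the gas phase, and a solvent model enters by single-point energies on them; one level serves throughout, B3LYP-D3(BJ)/def2-SVP, and the energies are electronic; the zero of every barrier is the reactant at its lowest located minimum. From the gas phase to a conductor-like polarizable continuum model of acetonitrile this step's barrier goes from 8.6 kcal/mol to 10.8 kcal/mol; the shift with the change of medium is +2.2 kcal/mol. In the class as counted, 345 steps, the shifts centre on a median of +1.9 kcal/mol, with eight of ten inside +0.8 kcal/mol to +2.3 kcal/mol; this step, itself counted, lies within that span. For a further step that belongs to this class, the barrier in the conductor-like model of acetonitrile is estimated as the one in the gas phase plus 1.9 kcal/mol, the margin being 1.1 kcal/mol, the span's greatest distance from the median; the margin speaks of the shift alone and leaves open whether the continuum model is right; the margin of this class is larger than half of its median shift (1.1 kcal/mol against 1.9 kcal/mol): in eight of ten counted steps the barrier shifts the same way, by +0.8 kcal/mol at one end and +2.3 kcal/mol at the other. On the present step 8.6 kcal/mol plus 1.9 kcal/mol comes out at 10.5 kcal/mol, while the conductor-like model of acetonitrile gives 10.8 kcal/mol; the two lie 0.3 kcal/mol apart, inside the margin; had nothing been added, 2.2 kcal/mol would lie between the two.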